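Could you walk me along the path from these two molecules to the ring they make, one stretch at a time?

Gladly. We begin at the reactant end, where every bond stands as drawn, so let us take the drawing slowly: `C[N+:4](=[CH2:5])[N-:6]C(=O)C(F)(F)F.C/[CH:3]=[CH:1]\OC(F)(F)F>>C[N:4]1[CH2:5][C@@H:3](C)[C@@H:1](OC(F)(F)F)[N:6]1C(=O)C(F)(F)F`. The first molecule is `[CH2:5]=[N+:4](C)[N-:6]C(=O)C(F)(F)F`. Its middle atom, N4, carries the formal positive charge and a methyl group, and it is double-bonded to the methylene carbon C5. N4 is also singly bonded to N6, which carries the formal negative charge and the trifluoroacetyl group. So the three atoms C5, N4 and N6 make up the dipole. The second molecule is `C/[CH:3]=[CH:1]\OC(F)(F)F`. Its double bond joins C3, which bears a methyl group, to C1, which bears the trifluoromethoxy group.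

As drawn, from left to right, this step is a 1,3-dipolar cycloaddition of an azomethine imine to an alkene.

Now compare the two sides of the reaction. C5 ends up bonded to C3, and N6 ends up bonded to C1, so two bonds form: C5-C3 and N6-C1. C5-N4 drops to a single bond. C3-C1 drops to a single bond as well. The product is `C[C@@H]1CN(C)N(C(=O)C(F)(F)F)[C@@H]1OC(F)(F)F`, which holds a five-membered ring.

With the drawing read, we can walk the path, and two conventions come with it. The level is B3LYP-D3(BJ)/def2-SVP in the gas phase, the energies are given in electronic energy and a barrier is counted from the complex of the two partners, unless something else is named. The transition state computed for this step is the endo one. The charges are IAO charges and the bond orders are of Wiberg's kind, in the IAO basis.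

Keep your eye on the two pairs of atoms that have to meet, C5 with C3 and N6 with C1. 3% of the way along the stretch of the path in which the bonds change, the electronic energy at B3LYP-D3(BJ)/def2-SVP in the gas phase lies 7.1 kcal/mol above the complex of the two partners; C5-C3 measures 2.72 Å (bond order 0.06), N6-C1 measures 2.58 Å (0.06).

Where does the transition state lie? The transition state lies at 40% of the stretch of the path in which the bonds change.

How high is it? The calculation gives a 14.3 kcal/mol barrier in electronic energy above the complex of the two partners at B3LYP-D3(BJ)/def2-SVP in the gas phase, with an 18.1 kcal/mol barrier in electronic energy above the complex of the two partners at ωB97M-V/def2-TZVP//B3LYP-D3(BJ)/def2-SVP in the gas phase beside it.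

How far have the bond changes come there? Judged by how far the bond changes have come at the transition state, 33% on average (under 40% early, over 60% late), the transition state is early; the per cent of the stretch says where it lies on the way, which is another measure. Along the path the bonds change in one stage.

Now look once more at C5-C3 and N6-C1, the two new bonds. 99% of the way along the stretch of the path in which the bonds change, the electronic energy at B3LYP-D3(BJ)/def2-SVP in the gas phase lies 22.6 kcal/mol below the complex of the two partners; C5-C3 measures 1.56 Å (bond order 0.97), N6-C1 measures 1.60 Å (0.90). At 99% of that stretch the path is not yet at its end: the energy there lies 11.6 kcal/mol above the minimum at the product end of the path. The whole step has a reaction energy that comes to -34.2 kcal/mol in electronic energy between the minima at the two ends of the path at B3LYP-D3(BJ)/def2-SVP in the gas phase.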